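`[BH3-:1][NH3+:7].c1ccc([C:8](C2CC2)=[O:5])cc1`

What has to be made and what has to be broken among H7-O5, H1-C8, H7-N7 and B1-H1 in `[BH3-:1][NH3+:7].c1ccc([C:8](C2CC2)=[O:5])cc1>>[BH2:1][NH2:7].c1ccc([C@@H:8](C2CC2)[OH:5])cc1`?

As drawn, from left to right, this step is a transfer of two hydrogens from an amine borane to a carbonyl group.

Two bonds form, H7-O5 and H1-C8. Two bonds break, H7-N7 and B1-H1. C8-O5 is drawn as a double bond on the left and drops to a single bond on the right.

Which molecule gives up the hydrogens? It is the amine borane `[BH3-:1][NH3+:7]`, a molecule with two heavy atoms, boron B1 and nitrogen N7, joined by a single bond. B1 carries three hydrogens and a formal negative charge. N7 carries three hydrogens and a formal positive charge. H1 is one of the three hydrogens on B1, and H7 is one of the three on N7. The two hydrogens that move therefore start on directly bonded atoms.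

Which molecule takes them up? It is the ketone `[O:5]=[C:8](c1ccccc1)C1CC1`. Its carbonyl carbon C8 carries the oxygen O5 and two ring substituents. One substituent is a phenyl ring of six carbons, the other a cyclopropyl ring of three carbons. As drawn, C8 and O5 bear no hydrogen, and O5 has no neighbour besides C8.

What is new on the right? In the alcohol `[OH:5][C@@H:8](c1ccccc1)C1CC1`, C8 bears the former H1 and O5 bears the former H7, and C8 now carries four different groups, drawn in one configuration. In `[BH2:1][NH2:7]`, B1 and N7 each keep two hydrogens and are drawn with no formal charge.

Barriers from the separated molecules, in electronic energy, in the gas phase, on geometries optimised at B3LYP-D3(BJ)/def2-SVP. This step's barrier reads 9.8 kcal/mol at B3LYP/def2-SVP and 3.6 kcal/mol at B3LYP-D3(BJ)/def2-SVP, a move by -6.2 kcal/mol. Over 41 steps of the class, computed alike, that change has a median of -5.6 kcal/mol; its middle eight tenths run from -6.4 kcal/mol to -4.8 kcal/mol: this step lies inside that span. A next step of this class computed alike: its barrier at B3LYP/def2-SVP plus the class's median, give or take 0.8 kcal/mol, is what to expect at B3LYP-D3(BJ)/def2-SVP: it held in eight of ten or more of these steps. For this step too the sum came within the allowance: 4.2 kcal/mol, 0.6 kcal/mol from its barrier at B3LYP-D3(BJ)/def2-SVP; with nothing added the two barriers lie 6.2 kcal/mol apart; this step is itself among the 41 steps counted.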